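On seeing `C(Cc1ccc2c(c1)C[C@@H](NC2)[C@](OCC(F)(F)F)([NH+:8]1CCCC1)[O-:7])c1[nH]nnn1.c1[c:5]([nH:1]ccc1)=[O:6]>>[nH]1c(CCc2ccc3c(C[C@H]([C@@](OCC(F)(F)F)([OH:7])[N:8]4CCCC4)NC3)c2)nnn1.c1cc[c:5]([OH:6])[n:1]c1`, the forecaster reasoned that the pyridone should act as a shuttle for two protons. In kind, the step is a proton relay via 2-pyridone which converts a zwitterionic tetrahedral adduct into the neutral form. In the substrate one tetrahedral carbon bears O7 with a formal negative charge and N8 of the pyrrolidine ring with a formal positive charge, and N8 carries H8. In the pyridone, N1 carries H1 and C5 carries O6. Four bonds to hydrogen change as drawn: O7-H1 and H8-O6 form, while N8-H8 and N1-H1 break. On the right side of the reaction the former H1 is bonded to O7 and the former H8 to O6, and neither product bears a formal charge on these atoms.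

The forecaster reasoned that charges separated across a single carbon should be very poorly stabilised. It judged that the alkoxide oxygen should be strongly basic, though the adjacent ammonium and the trifluoroethoxy group should temper it. It argued that the ammonium should be a strong acid and that the carbonyl oxygen of the pyridone should be a good acceptor. The forecaster thought that the contacts in the cyclic arrangement should be short. It reasoned that the barrier should be mostly the cost of compressing that arrangement and of tautomerising the pyridone. It assumed that the free energy correction should trim such a barrier further, because the proton stretching modes would be lost at the saddle point. The forecaster reasoned that strong basicity and a short distance between N1 and O7 should place H1 close to the middle of its transfer. It expected N1-H1 to be stretched well beyond normal and O7-H1 to be short of its final length.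

Both geometries and energies come from OrbMol v2, a neural network potential. For the energies, the measure is gas-phase free energy (298 K and 1 atm, low modes treated after Grimme), from the starting minimum, except where stated; at the reactant end the molecules form a single complex. How high is the saddle point? The calculation finds a barrier of 1.4 kcal/mol; the blind forecast of 3.0 kcal/mol for the barrier lies 1.6 kcal/mol over the calculated value. The balance of the step is a reaction energy of -0.2 kcal/mol from one end of the path to the other, with the products together as one complex. The path started from a single starting conformer.

Next come the four bonds to hydrogen. Wiberg bond orders were taken from GFN2-xTB. Take the proton H8, which N8 gives up to O6. The reactant has N8-H8 of length 1.04 Å at the path's start. The saddle point has an N8-H8 distance of 1.10 Å at the transition state and an H8-O6 distance of 1.48 Å at the saddle point. The product has H8-O6 of length 1.01 Å at the product end of the path. In the same picture of the saddle point, the bonds around this proton show N8-H8 with a bond order of 0.69 at the saddle point and H8-O6 with a bond order of 0.20. The carbon-oxygen bond of the pyridone appears there as O6-C5 with a bond order of 1.39.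

The other proton, H1, leaves N1 for O7. Its two bonds at the transition state show N1-H1 with a bond order of 0.35 and O7-H1 with a bond order of 0.52. The reactant has an N1-H1 length of 1.05 Å at the start of the path. The computed saddle point has N1-H1 at 1.36 Å in the transition structure; the guess of 1.20 Å for N1-H1 is 0.16 Å shorter than the calculated value. N8-H8 in the transition state, 1.10 Å, is shorter than N1-H1, 1.36 Å. On the oxygen side, the product has O7-H1 measuring 0.99 Å at the path's end. The saddle point itself has O7-H1 at 1.14 Å at the transition state; the forecast of 1.30 Å for O7-H1 is 0.16 Å longer than the calculated value. The potential was trained to match ωB97M-V in def2-TZVPD. The energy of the saddle point was lowered by three tenths of a kcal/mol, a correction fitted to DFT on steps of this kind.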